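How high is the barrier for `C[Si](C)(C)Oc1ccc[c:1](-[c:2]2[n:9][o:5][c:3](=O)[o:7]2)c1>>C[Si](C)(C)Oc1ccc[c:1]([N:9]=[C:2]=[O:7])c1.O=[C:3]=[O:5]`, and how far does that number differ from level to level?

Begin with the bonds. C1-N9 forms, while C1-C2, N9-O5 and C3-O7 break. Now read the labels on the reactant. C1 is the carbon of the benzene ring that holds the five-membered ring through C2, and that five-membered ring runs C2, N9, O5, C3, O7 and back to C2. With N9-O5 and C3-O7 broken, the ring is open. C3 keeps O5 and its carbonyl oxygen and leaves as a small molecule, and O5-C3 rises to a double bond. C2-O7 rises to a double bond as well. C1 ends up on N9, and N9, C2 and O7 form the chain of the product. The trimethylsilyl ether group stands on the benzene ring in both structures.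

As drawn, from left to right, this step is a loss of carbon dioxide from a dioxazolone to an isocyanate (the Lossen type).

The saddle point and the minima on both sides were optimised at B3LYP-D3(BJ)/def2-SVP, and every other level is a single point on those geometries. What does the step cost at that level? What does each of the other levels do to that number? And what energy lies between the two sides?

Unless something else is named, an energy here is an electronic energy at B3LYP-D3(BJ)/def2-SVP in the gas phase, and a barrier is counted from the reactant at its lowest located minimum.

The shifts come first, and the barriers behind them. Start with the levels whose names differ from the geometry's own in the basis set alone. Going from B3LYP-D3(BJ)/def2-SVP to B3LYP-D3(BJ)/6-31G(d)//B3LYP-D3(BJ)/def2-SVP, in electronic energy in the gas phase, lowers the barrier, counted from the reactant at its lowest located minimum, by 1.2 kcal/mol. Going from B3LYP-D3(BJ)/def2-SVP to B3LYP-D3(BJ)/def2-TZVP//B3LYP-D3(BJ)/def2-SVP, in electronic energy in the gas phase, lowers the barrier, counted from the reactant at its lowest located minimum, by 4.4 kcal/mol.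

Two levels remain, with another functional in their names. Going from B3LYP-D3(BJ)/def2-SVP to M06-2X/6-311+G(d,p)//B3LYP-D3(BJ)/def2-SVP, in electronic energy in the gas phase, raises the barrier, counted from the reactant at its lowest located minimum, by 5.2 kcal/mol. Then comes that same functional with the other basis set. Going from B3LYP-D3(BJ)/def2-SVP to M06-2X/def2-TZVP//B3LYP-D3(BJ)/def2-SVP, in electronic energy in the gas phase, raises the barrier, counted from the reactant at its lowest located minimum, by 7.8 kcal/mol.

Now the barriers themselves, in the same order of levels. With the saddle point and the minima on both sides kept as optimised at B3LYP-D3(BJ)/def2-SVP, the barrier in electronic energy above the reactant at its lowest located minimum in the gas phase comes to 42.5 kcal/mol at B3LYP-D3(BJ)/def2-SVP, 41.3 kcal/mol at B3LYP-D3(BJ)/6-31G(d), 38.1 kcal/mol at B3LYP-D3(BJ)/def2-TZVP, 47.6 kcal/mol at M06-2X/6-311+G(d,p) and 50.2 kcal/mol at M06-2X/def2-TZVP.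

That leaves the energy between the two sides of the step. For the reaction as a whole, the calculation yields a reaction energy in electronic energy between the separate, relaxed molecules of the two sides at B3LYP-D3(BJ)/def2-SVP in the gas phase that comes to -40.2 kcal/mol. Beside it stands a reaction energy in electronic energy between the separate, relaxed molecules of the two sides at B3LYP-D3(BJ)/6-31G(d)//B3LYP-D3(BJ)/def2-SVP in the gas phase that comes to -35.0 kcal/mol, and then comes a reaction energy in electronic energy between the separate, relaxed molecules of the two sides at B3LYP-D3(BJ)/def2-TZVP//B3LYP-D3(BJ)/def2-SVP in the gas phase that comes to -44.1 kcal/mol. The remaining two entries are a reaction energy in electronic energy between the separate, relaxed molecules of the two sides at M06-2X/6-311+G(d,p)//B3LYP-D3(BJ)/def2-SVP in the gas phase that comes to -40.9 kcal/mol and a reaction energy in electronic energy between the separate, relaxed molecules of the two sides at M06-2X/def2-TZVP//B3LYP-D3(BJ)/def2-SVP in the gas phase that comes to -39.0 kcal/mol.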